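`FC(F)(F)/[CH:1]=[CH:3]/[CH:4]=[CH2:2].CCC(=O)/[CH:8]=[CH:7]/C`

Start with the ring of six reacting atoms, C1, C3, C4, C2, C8 and C7, and keep your eye on it in this reaction: `FC(F)(F)/[CH:1]=[CH:3]/[CH:4]=[CH2:2].CCC(=O)/[CH:8]=[CH:7]/C>>CCC(=O)[C@H:8]1[CH2:2][CH:4]=[CH:3][C@H:1](C(F)(F)F)[C@@H:7]1C`. As drawn, from left to right, this step is a Diels-Alder reaction. Walk round that ring with me. C1 carries the trifluoromethyl group, C8 carries the propanoyl group, and C7 carries the methyl group. Two bonds form, C2-C8 and C1-C7. C4-C3 rises to a double bond, while C2-C4, C3-C1 and C8-C7 each drop to a single bond. The saddle point on this path is the exo one, with the propanoyl carbonyl group s-cis to the C8-C7 double bond. So what do you quote when somebody asks for the barrier of this step? Which kind of energy do you mean, and how far does the figure move from one kind to the next? And what happens when the geometries stay put and the level changes?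

Let us settle the convention: energies are given in electronic energy at ωB97M-V/def2-TZVP//B3LYP-D3(BJ)/def2-SVP in the gas phase and a barrier is counted from the separated molecules, unless something else is named. On that footing the calculation gives a 17.5 kcal/mol barrier above the separated molecules, in electronic energy at ωB97M-V/def2-TZVP//B3LYP-D3(BJ)/def2-SVP in the gas phase. Now take the kinds of energy one at a time. Zero-point energy is the vibrational energy that a molecule keeps even in its lowest quantum state. With that term included, you have a 19.5 kcal/mol barrier above the separated molecules, in electronic energy with zero-point energy at ωB97M-V/def2-TZVP//B3LYP-D3(BJ)/def2-SVP in the gas phase. The next stop brings you to an 18.6 kcal/mol barrier above the separated molecules, in enthalpy at ωB97M-V/def2-TZVP//B3LYP-D3(BJ)/def2-SVP in the gas phase. And what about free energy? Here you arrive at a 33.6 kcal/mol barrier above the separated molecules, in free energy (harmonic, 1 atm) at ωB97M-V/def2-TZVP//B3LYP-D3(BJ)/def2-SVP in the gas phase. Treat the low modes differently, and you find a 34.4 kcal/mol barrier above the separated molecules, in free energy (low modes after Grimme, 1 atm) at ωB97M-V/def2-TZVP//B3LYP-D3(BJ)/def2-SVP in the gas phase. Go back to the harmonic treatment and change the standard state, and you have a 31.8 kcal/mol barrier above the separated molecules, in free energy (harmonic, 1 M) at ωB97M-V/def2-TZVP//B3LYP-D3(BJ)/def2-SVP in the gas phase. Make both changes at once, and the figure to quote is a 32.5 kcal/mol barrier above the separated molecules, in free energy (low modes after Grimme, 1 M) at ωB97M-V/def2-TZVP//B3LYP-D3(BJ)/def2-SVP in the gas phase. You can make that same comparison on the geometry's own level, and there at B3LYP-D3(BJ)/def2-SVP in the gas phase, free energy (low modes after Grimme, 1 M) in place of electronic energy raises the barrier, counted from the separated molecules, by 15.0 kcal/mol.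

Now hold the geometries still and change only the level. What does each one give? On the geometries optimised at B3LYP-D3(BJ)/def2-SVP, the saddle point's and those of the minima on both sides, the barrier in electronic energy above the separated molecules in the gas phase comes to 10.3 kcal/mol at B3LYP-D3(BJ)/def2-SVP, 17.2 kcal/mol at ωB97X-D/6-311+G(d,p), 14.3 kcal/mol at ωB97X-D/def2-SVP and 17.5 kcal/mol at ωB97M-V/def2-TZVP. Take the geometry's own level as your reference. From B3LYP-D3(BJ)/def2-SVP to ωB97X-D/def2-SVP//B3LYP-D3(BJ)/def2-SVP the barrier, counted from the separated molecules, rises by 4.0 kcal/mol; both barriers are in electronic energy in the gas phase. Then comes the remaining comparison: from B3LYP-D3(BJ)/def2-SVP to ωB97X-D/6-311+G(d,p)//B3LYP-D3(BJ)/def2-SVP the barrier, counted from the separated molecules, rises by 6.9 kcal/mol; both barriers are in electronic energy in the gas phase.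

Where does all this lead? The step shows a -35.6 kcal/mol reaction energy between the minima at the two ends of the path, in electronic energy at B3LYP-D3(BJ)/def2-SVP in the gas phase. It also has a -39.2 kcal/mol reaction energy between the minima at the two ends of the path, in electronic energy at ωB97M-V/def2-TZVP//B3LYP-D3(BJ)/def2-SVP in the gas phase.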